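`C[C:6]#[N+:10][CH-:9]/[C:3](C)=[C:5](/c1ccccc1)[CH3:2]`

The bonds to be made and broken are H2-C6 and H2-C2, in the reaction `C[C:6]#[N+:10][CH-:9]/[C:3](C)=[C:5](/c1ccccc1)[CH3:2]>>C/[CH:6]=[N:10]/[CH:9]=[C:3](/C)[C:5](c1ccccc1)=[CH2:2]`. The step drawn here, read from left to right, is a [1,6] shift of hydrogen from a methyl group, cis to the dipole on the far carbon of the vinyl group, to the nitrile carbon of a C-vinyl nitrile ylide, giving a 2-azatriene. In the reactant, C6 carries a methyl group and a triple bond to N10, which bears the formal positive charge. N10 is joined to C9, a carbon with one hydrogen and the formal negative charge. C9 is bonded to C3, which bears a methyl group and a double bond to C5. C5 carries a phenyl group and the methyl carbon C2, and H2 is one of the three hydrogens on C2. In the step, H2-C2 breaks and H2-C6 forms. C2-C5 rises to a double bond, C3-C9 rises to a double bond, and C5-C3 drops to a single bond. The product is neutral: C6 now bears the former H2 beside its methyl group and is doubly bonded to N10, and C2 is a methylene end. The two barriers are taken from the reactant at its lowest located minimum; one level serves throughout, B3LYP-D3(BJ)/def2-SVP in the gas phase, for geometries and harmonic frequencies too; in this class one molecule passes through the saddle point. Vibrations keep half a quantum each even at absolute zero: the zero-point energy; its change on the way to the saddle point goes into the barrier. On this step a correction of -2.1 kcal/mol links the electronic barrier, 11.3 kcal/mol, to the barrier with zero-point energy, 9.2 kcal/mol. Counted over 166 of the class's steps, the correction has a median of -2.2 kcal/mol; the middle four fifths reach from -2.5 kcal/mol to -2.0 kcal/mol; the step told here lies inside that range. For a further step of the class: its electronic barrier less 2.2 kcal/mol, margin 0.3 kcal/mol: enough in at least four of five counted steps. Applied here the rule yields 9.1 kcal/mol, the calculation 9.2 kcal/mol; that leaves 0.1 kcal/mol, which is inside the margin.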